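The drawing fixes the reacting atoms and their neighbours: `C=C[N:4]=[N+:5]=[N-:6].Fc1ccccc1[C:3]#[CH:7]>>C=C[n:4]1[n:5][n:6][cH:7][c:3]1-c1ccccc1F`. On the azide, N4 carries the vinyl group, N5 stands in the middle and N6 is the terminal nitrogen. On the alkyne, C3 carries the phenyl ring with its ortho fluorine, and C7 carries a hydrogen. N4-C3 forms and N6-C7 forms, and these new bonds put the aryl ring next to the nitrogen that bears the vinyl group. The drawn product holds a ring of five atoms, three of them nitrogen and two of them carbon.

As drawn, from left to right, this step is a 1,3-dipolar cycloaddition of an azide to an alkyne.

The forecaster reasoned that the alkyne would be unactivated and that the azide would have to bend to reach the cyclic transition state. The vinyl group and the aryl ring should each help only slightly. Repulsion between the fluorophenyl ring and the vinyl group on N4 was expected to raise this barrier. The ortho fluorine should add a small further penalty. For the reaction energy, the forecaster reasoned that two new single bonds would replace two pi bonds and that the new aromatic ring would add a bonus.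

For the energies that come next, unless the sentence names something else, read every energy as electronic energy at ωB97M-V/def2-TZVP on geometries from B3LYP-D3(BJ)/def2-SVP in the gas phase and every barrier as measured from the separated molecules. The calculation gives a barrier that comes to 20.0 kcal/mol above the separated molecules, in electronic energy at ωB97M-V/def2-TZVP//B3LYP-D3(BJ)/def2-SVP in the gas phase. The blind forecast of 28.0 kcal/mol for the barrier in electronic energy above the separated molecules at ωB97M-V/def2-TZVP//B3LYP-D3(BJ)/def2-SVP in the gas phase was 8.0 kcal/mol too high.

Zero-point energy brings a barrier that comes to 20.4 kcal/mol above the separated molecules, in electronic energy with zero-point energy at ωB97M-V/def2-TZVP//B3LYP-D3(BJ)/def2-SVP in the gas phase. Enthalpy brings a barrier that comes to 20.2 kcal/mol above the separated molecules, in enthalpy at ωB97M-V/def2-TZVP//B3LYP-D3(BJ)/def2-SVP in the gas phase. The free energy of activation is the gap in free energy between the saddle point and the starting molecules, the quantity that fixes the rate. The harmonic treatment yields a barrier that comes to 32.4 kcal/mol above the separated molecules, in free energy (harmonic, 1 atm) at ωB97M-V/def2-TZVP//B3LYP-D3(BJ)/def2-SVP in the gas phase. The low modes after Grimme yield a barrier that comes to 33.7 kcal/mol above the separated molecules, in free energy (low modes after Grimme, 1 atm) at ωB97M-V/def2-TZVP//B3LYP-D3(BJ)/def2-SVP in the gas phase. Turning to the standard state, the harmonic treatment yields a barrier that comes to 30.5 kcal/mol above the separated molecules, in free energy (harmonic, 1 M) at ωB97M-V/def2-TZVP//B3LYP-D3(BJ)/def2-SVP in the gas phase. The low modes after Grimme then yield a barrier that comes to 31.8 kcal/mol above the separated molecules, in free energy (low modes after Grimme, 1 M) at ωB97M-V/def2-TZVP//B3LYP-D3(BJ)/def2-SVP in the gas phase.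

The electronic energy can also be followed across methods. Level after level on the same structures (the saddle point and the minima on both sides, from B3LYP-D3(BJ)/def2-SVP), the barrier in electronic energy above the separated molecules in the gas phase reads 13.3 kcal/mol at B3LYP-D3(BJ)/def2-SVP, 18.5 kcal/mol at B3LYP/6-31G(d), 17.2 kcal/mol at B3LYP-D3(BJ)/def2-TZVP, 20.2 kcal/mol at M06-2X/6-311+G(d,p) and 20.0 kcal/mol at ωB97M-V/def2-TZVP. Taken one at a time, with B3LYP-D3(BJ)/def2-SVP as the reference, B3LYP/6-31G(d)//B3LYP-D3(BJ)/def2-SVP gives a barrier, counted from the separated molecules, that is 5.2 kcal/mol higher, in electronic energy in the gas phase. Next, with B3LYP-D3(BJ)/def2-SVP as the reference, B3LYP-D3(BJ)/def2-TZVP//B3LYP-D3(BJ)/def2-SVP gives a barrier, counted from the separated molecules, that is 3.9 kcal/mol higher, in electronic energy in the gas phase. Last, with B3LYP-D3(BJ)/def2-SVP as the reference, M06-2X/6-311+G(d,p)//B3LYP-D3(BJ)/def2-SVP gives a barrier, counted from the separated molecules, that is 6.9 kcal/mol higher, in electronic energy in the gas phase.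

Continuum solvent comes at the end of this survey. Going from the gas phase to a conductor-like polarizable continuum model of acetonitrile at B3LYP-D3(BJ)/def2-SVP, in electronic energy, raises the barrier, counted from the separated molecules, by 1.7 kcal/mol. Going from the gas phase to the SMD (solvation model based on density) continuum model of acetonitrile at B3LYP-D3(BJ)/def2-SVP, in electronic energy, moves the barrier, counted from the separated molecules, by 0.5 kcal/mol: the two values count as about the same. Going from the gas phase to the SMD (solvation model based on density) continuum model of toluene at B3LYP-D3(BJ)/def2-SVP, in electronic energy, moves the barrier, counted from the separated molecules, by 0.1 kcal/mol: the two values count as about the same.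

The step then runs on to the product. The path has a reaction energy that comes to -66.5 kcal/mol between the minima at the two ends of the path, in electronic energy at ωB97M-V/def2-TZVP//B3LYP-D3(BJ)/def2-SVP in the gas phase. It also carries a reaction energy that comes to -64.3 kcal/mol between the minima at the two ends of the path, in electronic energy at B3LYP-D3(BJ)/def2-SVP in the gas phase. The two sides stand at a reaction energy that comes to -71.3 kcal/mol between the separate, relaxed molecules of the two sides, in electronic energy at ωB97M-V/def2-TZVP//B3LYP-D3(BJ)/def2-SVP in the gas phase. The blind forecast of -62.0 kcal/mol for the reaction energy in electronic energy between the separate, relaxed molecules of the two sides at ωB97M-V/def2-TZVP//B3LYP-D3(BJ)/def2-SVP in the gas phase was 9.3 kcal/mol too high.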